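`O=[C:3]([N:4]=[N+:7]=[N-:5])[C:9]1(C2OCCO2)CCC1>>[N:5]#[N:7].O=[C:3]=[N:4][C:9]1(C2OCCO2)CCC1`

`COC[C:9]1([C:3](=O)[N:4]=[N+:7]=[N-:5])CCC1>>COC[C:9]1([N:4]=[C:3]=O)CCC1.[N:7]#[N:5]`

The two reactions shown share their class: either one, taken from left to right as drawn, is a Curtius rearrangement.

The 1,3-dioxolan-2-yl member and the methoxymethyl member have the same working end. On the left-hand side of each stands one molecule, an acyl azide on C9, a carbon of a four-membered ring. On the right-hand side of each stand two molecules: an isocyanate on that same C9, and dinitrogen made of N5 and N7. The right-hand side has a new bond, C9-N4, which the left-hand side lacks. C9-C3 is gone from the right-hand side, and N4-N7 is gone too. C3-N4 rises to a double bond, and N7-N5 rises to a triple bond. The one group that is changed is the second substituent on C9. In the 1,3-dioxolan-2-yl member it is a five-membered ring with two oxygens, joined to C9 through the ring carbon between those oxygens. In the methoxymethyl member it is an open chain, joined to C9 through its methylene carbon, which bears the methoxy oxygen. On both sides of both reactions that group is bonded directly to C9, so it sits on an atom whose bonds change. It shares C9 with C3 on the left-hand side and with N4 on the right-hand side.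

Neither kind of energy has structures of its own: structures and harmonic frequencies are those of B3LYP-D3(BJ)/def2-SVP; for both members the reaction energy is taken between the separate, relaxed molecules of the two sides, right-hand side less left-hand side; what is compared throughout is the reaction energy at B3LYP-D3(BJ)/def2-SVP in the gas phase; two reaction energies within 1.0 kcal/mol of each other are too close to call; otherwise the more negative one is named as the lower; free energy is meant at 298.15 K, with each molecule as an ideal gas at 1 atm; where one molecule becomes two, vibration is traded for the free motion of a further molecule, and the entropy so gained puts the reaction energy in free energy below the electronic one.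

In electronic energy, -48.7 kcal/mol is computed as the reaction energy of the 1,3-dioxolan-2-yl member, -46.3 kcal/mol as that of the methoxymethyl member, so that the 1,3-dioxolan-2-yl member lies 2.4 kcal/mol lower.

For the reaction energy in free energy the calculation returns -61.1 kcal/mol for the 1,3-dioxolan-2-yl member and -58.8 kcal/mol for the methoxymethyl member; the two differ by 2.3 kcal/mol, with the 1,3-dioxolan-2-yl member the lower.

The difference, the methoxymethyl member's reaction energy less the 1,3-dioxolan-2-yl member's, is itself a reaction energy: that of a formal exchange, the methoxymethyl member's reaction run forwards and the 1,3-dioxolan-2-yl member's run backwards.

From electronic energy to free energy, -12.4 kcal/mol is the shift of the 1,3-dioxolan-2-yl member's reaction energy and -12.5 kcal/mol that of the methoxymethyl member's: the difference goes from +2.4 kcal/mol to +2.3 kcal/mol, a change of 0.1 kcal/mol.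

The count for this class covers 297 pairs built from 203 reactions: a reaction energy shifts by 12.7 kcal/mol in the median, a difference by 0.4 kcal/mol (sizes only); eight in ten differences change by 0.8 kcal/mol at most; for the 148 pairs that can be ranked in electronic energy, the ranking in free energy is the same in 126, reversed in none and too close to call in 22; that count includes this pair.

For one more pair from the class, no correction is applied: the difference in electronic energy is taken over in free energy, and eight times out of ten that misses by 0.8 kcal/mol or less; of the 148 ranked pairs the ranking survives in 126; one reaction energy alone shifts by 12.7 kcal/mol in the median, at least double the 0.4 kcal/mol of a difference; whether the harmonic treatment is right in itself, these counts do not say.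

This pair's own difference changes by 0.1 kcal/mol between the two settings, within the rule's 0.8 kcal/mol; in electronic energy as in free energy, the lower reaction energy belongs to the 1,3-dioxolan-2-yl member.

How often such an estimate holds was counted on some computed cases of the class; for further cases it may hold less often.

B3LYP-D3(BJ)/def2-SVP puts the electronic reaction energies too high: on the same geometries ωB97M-V/def2-TZVP gives -58.1 kcal/mol for the 1,3-dioxolan-2-yl member and -56.4 kcal/mol for the methoxymethyl member.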